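`O=[C:7]([N:4]=[N+:5]=[N-:9])[CH2:8]C1OCCO1`

Three bonds carry the reaction as drawn: C8-N4 forms, C8-C7 breaks, and N4-N5 breaks. The reactant is `O=[C:7]([N:4]=[N+:5]=[N-:9])[CH2:8]C1OCCO1`, an acyl azide in which the carbonyl carbon C7 holds both the methylene carbon C8 and the inner azide nitrogen N4. N4 is bonded to N5, which bears the formal positive charge, and N5 is bonded to the terminal N9, which bears the formal negative charge. On its other side C8 carries a five-membered ring with two oxygen atoms, and this ring appears unchanged in the product. The products are dinitrogen, `[N:9]#[N:5]`, made of N5 and N9, and the isocyanate `O=[C:7]=[N:4][CH2:8]C1OCCO1`, in which C8 is attached to N4 and C7 is left between the oxygen atom and N4. The methylene carbon therefore moves from C7 to the neighbouring atom N4, while N4 gives up its two outer nitrogen atoms.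

The drawn structures fix the beginning and the end and leave several things open. Does the dinitrogen unit depart while C8 is still held by C7, or does the migration run alongside the departure? Is there one continuous change of bonds or a pause on the way? Where on the path does the energy maximum lie, and how high is it?

To follow the bonds a measure is needed: the bond orders are of Wiberg's kind, in the IAO basis and the charges are IAO charges. For the energies, what follows is electronic energy at B3LYP-D3(BJ)/def2-SVP in the gas phase wherever nothing else is named, with each barrier counted from the minimum at the reactant end of the path.

The place to look at near the top of the path is the triangle of C7, C8 and N4, and next to it the link from N4 to the leaving nitrogen atoms. In the calculation, 25% into the stretch of the path in which the bonds change, the electronic energy at B3LYP-D3(BJ)/def2-SVP in the gas phase stands at 36.2 kcal/mol above the minimum at the reactant end of the path; C8-N4 is 2.18 Å long (bond order 0.16), C8-C7 is 1.58 Å long (0.79), N4-N5 is 1.81 Å long (0.47). As for the saddle point itself, the transition state comes at 26% of the stretch of the path in which the bonds change. The height of the climb comes out as a barrier of 36.2 kcal/mol in electronic energy above the minimum at the reactant end of the path at B3LYP-D3(BJ)/def2-SVP in the gas phase. A single-point energy on the same geometries yields a barrier of 28.0 kcal/mol in electronic energy above the minimum at the reactant end of the path at ωB97M-V/def2-TZVP//B3LYP-D3(BJ)/def2-SVP in the gas phase.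

How do the three bonds compare at this summit? The computed bond orders say that at the transition state, C8-N4 is less advanced than N4-N5, and that at the transition state, C8-C7 is less advanced than N4-N5. Regarding the position of the summit, judged by how far the bond changes have come, the transition state is early.

Beyond the saddle point the thing to watch is the methylene carbon and its two partners, C7 and N4. Further on, 75% into the stretch of the path in which the bonds change, the electronic energy at B3LYP-D3(BJ)/def2-SVP in the gas phase stands at 3.0 kcal/mol below the minimum at the reactant end of the path; C8-N4 is 1.69 Å long (bond order 0.75), C8-C7 is 1.95 Å long (0.17), N4-N5 is 2.50 Å long (0.02).

What remains is the sequence over the whole path, and whether it shows a pause. On the second matter, along the path the bonds change in one stage. For the departing nitrogen, N4-N5 reaches half of its change at 17% of the stretch of the path in which the bonds change. For the migrating carbon and its new partner, along the path C8-N4 lags behind N4-N5, and for its old partner, along the path C8-C7 lags behind N4-N5.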